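I look at the step as drawn: `c1ccc(cc1Cl)COc1[c:9](cc(C(NCC2CC2)=O)nc1)[Cl:2].c1c(cc[c:8]([O-:4])c1)F>>N(C(=O)c1c[c:9]([O:4][c:8]2ccc(F)cc2)c(OCc2cccc(Cl)c2)cn1)CC1CC1.[Cl-:2]`.

The forecaster reasoned that C9 sat para to the pyridine nitrogen. It reasoned that negative charge arriving on attack could move onto that nitrogen. To the forecaster this was real activation from one ring nitrogen. The forecaster thought the carboxamide could help only through its inductive pull. The neighbouring benzyloxy group was thought to donate electrons into the ring and should raise the barrier somewhat. The forecaster judged the phenoxide a delocalized and fairly weak nucleophile. Its charge would have to be pushed into the ring. The forecaster expected C9-O4 at the saddle to be longer than a finished aryl ether bond. C9-Cl2 should be moderately stretched there. In the gas phase the phenoxide should bind strongly to its partner, especially through the amide hydrogen. The forecaster argued that part of this binding would have to be given up to reach the ring carbon. It concluded that moderate ring activation had to be balanced against that lost binding and the poor nucleophile.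

Now I read the drawing for myself. As drawn, the step is an attack by an anion at a halogen-bearing aromatic carbon. In the substrate C9 bears Cl2. In the 4-fluorophenoxide O4 carries the negative charge and sits on C8. Across the step C9-O4 forms and C9-Cl2 breaks. I have my two bonds, so I turn to the calculation.

The neural network potential OrbMol v2 gave both energies and geometries. I fix my terms: gas-phase free energy (Grimme's treatment of low modes, at 298 K and 1 atm) is meant, counted from the two partners' complex.

Energies come before geometry. The step as a whole comes with a reaction energy of -4.7 kcal/mol, between the path's two minima, where the products remain together as one complex. How high is the saddle point? I commit to the figure: the calculation reaches a 22.7 kcal/mol barrier. The blind guess of 20.0 kcal/mol for the barrier lay 2.7 kcal/mol too low. The barrier starts from one conformer and arrangement of the partners, and a lower one may exist.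

Next I need a yardstick for the bonds: charges and Wiberg bond orders are from GFN2-xTB. At the transition state the incoming oxygen shows a C9-O4 bond order of 0.46 at the transition state, beside a C9-Cl2 bond order of 0.90. I also note the oxygen's link to its own ring, with a C8-O4 bond order of 1.22.

Now the charge on each partner. The 4-fluorophenoxide has given up electron density at the saddle point, and the substrate has taken up electron density at the saddle point.

Then the lengths, one bond at a time. In the reactant I read C9-Cl2 at 1.73 Å at the path's start. The optimised saddle point has C9-Cl2 at 1.79 Å at the transition state. The forecast of 2.08 Å for C9-Cl2 turned out 0.29 Å too long.

I move to the new bond and take the product picture for reference, with C9-O4 at 1.38 Å at the path's product end. The saddle point itself places C9-O4 at 1.83 Å at the transition state. The forecast of 1.85 Å for C9-O4 turned out 0.02 Å too long. The potential approximates ωB97M-V with def2-TZVPD. The energy of the saddle point was lowered by three tenths of a kcal/mol, a shift fitted to DFT on like steps.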